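Exam question: follow the step `C/[N+:8]([CH2-:6])=[CH:3]\[C:5](C)=O.C[C:1](CO)=[CH2:2]>>C[N:8]1[CH2:6][CH2:2][C@@:1](C)(CO)[C@H:3]1[C:5](C)=O` from its reactant end to its product end, and state where its transition state lies, how high its barrier stands and in what order its new bonds form.

Answer: in one reactant, `[CH2-:6]/[N+:8](C)=[CH:3]/[C:5](C)=O`, N8 carries a formal positive charge and a methyl group. N8 is joined by a double bond to C3 and by a single bond to C6, a methylene end with a formal negative charge. C3 carries one hydrogen and the acetyl group, whose carbonyl carbon is C5. The other reactant, `[CH2:2]=[C:1](C)CO`, has a double bond between C1 and C2: C2 is a terminal methylene end, and C1 carries a methyl group and a hydroxymethyl group. The step drawn here, read from left to right, is a 1,3-dipolar cycloaddition of an azomethine ylide to an alkene.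

Two bonds form, C3-C1 and C6-C2, and C1-C2 and C3-N8 each drop to a single bond. The drawn product is `C[C:5](=O)[C@H:3]1[N:8](C)[CH2:6][CH2:2][C@@:1]1(C)CO`. It holds a five-membered ring. In that ring the acetyl group stands on C3, the methyl and hydroxymethyl groups stand on C1, and N8 keeps its methyl group. The transition state followed here is exo, with the acetyl carbonyl group s-cis to the reacting C3-N8 double bond. The drawing leaves three matters open: the place of the transition state, the height of the barrier and the order in which the bonds change.

Here the level is B3LYP-D3(BJ)/def2-SVP in the gas phase, energies are told in electronic energy and a barrier is measured from the complex of the two partners, save where something else is named. Likewise, bond orders are Wiberg bond orders in the IAO basis.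

Where does the transition state lie? The transition state lies at 38% of the stretch of the path in which the bonds change. The atoms to look at there are C3, C1, C6 and C2: 38% into the stretch of the path in which the bonds change, the electronic energy at B3LYP-D3(BJ)/def2-SVP in the gas phase stands at 12.2 kcal/mol above the complex of the two partners; C3-C1 is 2.66 Å long (bond order 0.19), C6-C2 is 2.16 Å long (0.40).

How high is the barrier? The calculation gives a barrier that comes to 12.2 kcal/mol in electronic energy above the complex of the two partners at B3LYP-D3(BJ)/def2-SVP in the gas phase. Beside it stands a barrier that comes to 15.4 kcal/mol in electronic energy above the complex of the two partners at ωB97M-V/def2-TZVP//B3LYP-D3(BJ)/def2-SVP in the gas phase.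

Is the transition state early or late? Early or late is judged here by the bond orders: on average the two forming bonds have come 30% of their way at the transition state (early under 40%, late over 60%), which makes it early; the place on the way, in per cent of the stretch, is a second measure.

Which of the two forming bonds, C3-C1 or C6-C2, has come further at the transition state? At the transition state, C6-C2 is further along than C3-C1.

Do C3-C1 and C6-C2 change together or one after the other? Along the path C3-C1 lags behind C6-C2. Along the path the bonds change in one stage. By what point has each of the two bonds gone halfway? C6-C2 has made half of its change by 43% of the stretch of the path in which the bonds change, and C3-C1 has made half of its change by 66% of that stretch.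

Back to C3, C1, C6 and C2 for a second point: 76% into the stretch of the path in which the bonds change, the electronic energy at B3LYP-D3(BJ)/def2-SVP in the gas phase stands at 8.2 kcal/mol below the complex of the two partners; C3-C1 is 2.18 Å long (bond order 0.57), C6-C2 is 1.60 Å long (0.94).

At 76% of that stretch the path is not yet at its end: the energy there lies 23.6 kcal/mol above the minimum at the product end of the path. The step has a reaction energy that comes to -31.8 kcal/mol in electronic energy between the minima at the two ends of the path at B3LYP-D3(BJ)/def2-SVP in the gas phase. For steps of this kind the more reliable ωB97M-V/def2-TZVP puts the reaction energy about 9 kcal/mol lower than B3LYP-D3(BJ)/def2-SVP does, which would make it about -41 kcal/mol for this step.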